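The diene `CC(=O)O[C:2]([CH:9]=[CH2:6])=[CH2:3]` carries an ester oxygen on its inner carbon C2. C2 is also bonded to the methylene end C3 and to C9, and C9 in turn is bonded to the other methylene end, C6. The alkene `NC(=O)[CH:1]=[CH2:4]` carries the amide group on C1, and its other carbon, C4, is a methylene end with no substituent. Each methylene end of the diene has to meet one carbon of the alkene, and two bonds form whichever way the partners approach. The fork lies in which atoms these bonds join.

On the para paths C6-C1 and C3-C4 form, as in `CC(=O)O[C:2]([CH:9]=[CH2:6])=[CH2:3].NC(=O)[CH:1]=[CH2:4]>>CC(=O)O[C:2]1=[CH:9][CH2:6][C@H:1](C(N)=O)[CH2:4][CH2:3]1`. The ring of the product `CC(=O)O[C:2]1=[CH:9][CH2:6][C@H:1](C(N)=O)[CH2:4][CH2:3]1` places C1, with its amide group, across from C2. On the meta paths C6-C4 and C3-C1 form, as in `CC(=O)O[C:2]([CH:9]=[CH2:6])=[CH2:3].NC(=O)[CH:1]=[CH2:4]>>CC(=O)O[C:2]1=[CH:9][CH2:6][CH2:4][C@@H:1](C(N)=O)[CH2:3]1`. The product `CC(=O)O[C:2]1=[CH:9][CH2:6][CH2:4][C@@H:1](C(N)=O)[CH2:3]1` has C3 between C1 and C2. On every path C9-C2 rises to a double bond, while C6-C9, C2-C3 and C1-C4 each drop to a single bond. The reacting atoms form a ring of six atoms in each transition state, and in all four transition states the amide carbonyl is s-cis to the reacting C1-C4 double bond. Each way of joining the atoms comes under two names, exo and endo. This gives four rival paths from one pair of reactants: exo para, endo para, exo meta and endo meta.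

The forecaster mistakenly reasoned that lone-pair donation from the ester oxygen would push density mainly onto C6, whereas a donor on C2 pushes it mainly onto C3. From that mistaken premise, the forecaster reasoned that this donation would raise the coefficient at C6 in a way that would favour bonding to the alkene carbon remote from the oxygen in the final ring. The forecaster judged that the para paths would therefore have the lower barriers. The forecaster thought that the amide carbonyl would gain a stabilizing overlap with the diene in an endo arrangement, and that an exo arrangement would lack it. The forecaster expected that endo would lie below exo within each regiochemistry.

Energies are given in electronic energy at ωB97M-V/def2-TZVP//B3LYP-D3(BJ)/def2-SVP in the gas phase, unless something else is named, and a barrier is counted from the separated molecules. For the four barriers, the blind forecast that the barriers would rise in the order the endo para path, the exo para path, the endo meta path and the exo meta path does not hold: in rising order of the barrier in electronic energy above the separated molecules at ωB97M-V/def2-TZVP//B3LYP-D3(BJ)/def2-SVP in the gas phase: the exo meta path, 14.1 kcal/mol, and the exo para path, 14.4 kcal/mol, about the same; the endo meta path, 15.6 kcal/mol, and the endo para path, 16.3 kcal/mol, about the same.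

Within the exo pair, the barrier in electronic energy above the separated molecules at ωB97M-V/def2-TZVP//B3LYP-D3(BJ)/def2-SVP in the gas phase of the exo para path and that of the exo meta path lie 0.3 kcal/mol apart, which counts as about the same. On these numbers, the exo meta path and the exo para path lie too close to name a winner. The two meta paths make the same bonds, and the barrier in electronic energy above the separated molecules at ωB97M-V/def2-TZVP//B3LYP-D3(BJ)/def2-SVP in the gas phase of the endo meta path lies 1.5 kcal/mol above that of the exo meta path. Across the fork in both name and bonds, the barrier in electronic energy above the separated molecules at ωB97M-V/def2-TZVP//B3LYP-D3(BJ)/def2-SVP in the gas phase of the endo para path lies 2.2 kcal/mol above that of the exo meta path. The whole set comes to a range of 2.2 kcal/mol between the lowest and the highest value of the barrier in electronic energy above the separated molecules at ωB97M-V/def2-TZVP//B3LYP-D3(BJ)/def2-SVP in the gas phase in the series.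

How far have the new bonds come at these saddle points? By bond order is meant the Wiberg bond order in the IAO basis, by charge the IAO charge, at B3LYP-D3(BJ)/def2-SVP. The transition state is early in all four paths. The two forming bonds have made 35% of their change in bond order on average at the transition state of the exo meta path, and the two forming bonds have made 35% of their change in bond order on average at the transition state of the exo para path. Turning to the endo pair, the two forming bonds have made 37% of their change in bond order on average at the transition state of the endo meta path, and the two forming bonds have made 37% of their change in bond order on average at the transition state of the endo para path. A further measure of each transition state is its synchronicity. The exo paths show a synchronicity of 0.83 at the transition state of the exo meta path and a synchronicity of 0.82 at the transition state of the exo para path. The endo paths show a synchronicity of 0.80 at the transition state of the endo meta path and a synchronicity of 0.77 at the transition state of the endo para path.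

Beyond the saddle points lie the products. Both meta paths end in one drawn structure, and both para paths end in another. In rising order of the reaction energy in electronic energy between the separate, relaxed molecules of the two sides at ωB97M-V/def2-TZVP//B3LYP-D3(BJ)/def2-SVP in the gas phase: the endo meta path, -53.7 kcal/mol, and the exo meta path, -53.7 kcal/mol, about the same; the endo para path, -51.9 kcal/mol, and the exo para path, -51.9 kcal/mol, about the same.

The remaining question is how far the barriers hang on the method. The exo meta path has an 8.5 kcal/mol barrier in electronic energy above the separated molecules at B3LYP-D3(BJ)/def2-SVP in the gas phase on the exo meta path. The exo para path comes to an 8.7 kcal/mol barrier in electronic energy above the separated molecules at B3LYP-D3(BJ)/def2-SVP in the gas phase on the exo para path. The endo meta path has an 8.1 kcal/mol barrier in electronic energy above the separated molecules at B3LYP-D3(BJ)/def2-SVP in the gas phase on the endo meta path. The endo para path comes to a 9.4 kcal/mol barrier in electronic energy above the separated molecules at B3LYP-D3(BJ)/def2-SVP in the gas phase on the endo para path.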